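The question is which bonds have to be made and broken, between which labelled atoms, in the step `O=[C:1]1[CH2:2][C@H:9](c2ccc(C(F)(F)F)cc2)[O:5]1>>O=[C:1]=[O:5].FC(F)(F)c1ccc([CH:9]=[CH2:2])cc1`, and what stands on each side of it. The step drawn here, read from left to right, is a loss of carbon dioxide from a beta-lactone ([2+2] cycloreversion to an alkene).

Two bonds have to break: C2-C1 and C9-O5. C2-C9 rises to a double bond, and O5-C1 rises to a double bond. Each of these two atom pairs is joined by a single bond in the reactant. The left side holds one molecule, `O=[C:1]1[CH2:2][C@H:9](c2ccc(C(F)(F)F)cc2)[O:5]1`, a lactone whose ring has four members, three carbons and one oxygen. In that ring C1 is the carbonyl carbon, bonded to the ring oxygen O5 and to the methylene carbon C2. C9 is the ring carbon bonded to O5 and C2; it also bears one hydrogen and a phenyl ring with a trifluoromethyl group in the para position, and it is the one stereocentre of the drawing. Breaking C2-C1 and C9-O5 parts the ring atoms into two pairs: C1 with O5, and C2 with C9. The right side holds two molecules. One is carbon dioxide, `O=[C:1]=[O:5]`, whose oxygens are O5 and the carbonyl oxygen of the lactone. The other is the alkene `[CH2:2]=[CH:9]c1ccc(C(F)(F)F)cc1`, a para-substituted styrene in which C2 is the methylene end and C9 the carbon bearing the aryl ring. C9 is a stereocentre in the lactone and none in the alkene. All three molecules are neutral as drawn.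

The class is one in which one molecule becomes two; energies, geometries and harmonic frequencies alike come from B3LYP-D3(BJ)/def2-SVP, gas phase; both reaction energies are differences between the separate, relaxed molecules of the two sides, product side less reactant side. This step's reaction energy: -11.9 kcal/mol in electronic energy, -14.7 kcal/mol with zero-point energy; the correction is -2.8 kcal/mol. Every vibration keeps some energy even at absolute zero, its zero-point energy; two molecules made from one have fewer vibrations together than the one had. Over 8,144 computed steps of every class in which one molecule becomes two (up to 24 non-hydrogen atoms), the corrections centre on a median of -3.8 kcal/mol, with four in five between -5.0 kcal/mol and -2.4 kcal/mol; a step of an unknown class can go by this: take 3.8 kcal/mol off its electronic reaction energy, give or take 1.4 kcal/mol. In this one class 172 steps are counted: median correction -2.6 kcal/mol, four fifths of them between -3.2 kcal/mol and -2.3 kcal/mol; this step lies inside that range. The class's rule gives a further step's reaction energy with zero-point energy as its electronic reaction energy less 2.6 kcal/mol, give or take 0.6 kcal/mol, as far as that range reaches from the median; such a margin covers the correction alone and says nothing of how accurate either reaction energy is. For this step the count of molecules alone leads to -15.7 kcal/mol, the calculation to -14.7 kcal/mol: a gap of 1.0 kcal/mol, inside the count's margin of 1.4 kcal/mol. With the class known, -11.9 kcal/mol less 2.6 kcal/mol comes to -14.5 kcal/mol, which leaves 0.2 kcal/mol to the computed -14.7 kcal/mol, inside the class's margin of 0.6 kcal/mol; of the two the class's rule lands nearer.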